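Look at what sits on each nitrogen of `C[N:4]([C:7]#N)[CH2:3][N:2](C)C`. N4 carries a methyl group and a cyano group, whose carbon is C7. N2 carries two methyl groups. Between the two nitrogens lies a single methylene, C3, so they stand one carbon apart. In the drawing, C7 is bonded to N4 and has no bond to N2.

The step as drawn is `C[N:4]([C:7]#N)[CH2:3][N:2](C)C>>C[N:4]=[CH2:3].C[N:2](C)[C:7]#N`. Read from left to right, one molecule becomes two. The cyano group ends up on N2, which keeps both its methyl groups, and the methylene ends up doubly bonded to N4, which keeps its methyl group. Four bonds are involved: N2-C7 forms, N4-C7 breaks, C3-N2 breaks, and C3-N4 rises to a double bond. At the saddle point, N2, C3, N4 and C7 form a ring of four atoms.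

That saddle point and the minima on both sides were optimised at B3LYP-D3(BJ)/def2-SVP in the gas phase, and each other level here is a single point on those same geometries. A chemist planning around this step has two plain questions. How high is the barrier? How far does that number differ from one level to another? What follows is electronic energy at B3LYP-D3(BJ)/def2-SVP in the gas phase wherever nothing else is named, with each barrier counted from the minimum at the reactant end of the path.

Start with the level that keeps the basis set of the geometry's own level. Set against B3LYP-D3(BJ)/def2-SVP, B3LYP/def2-SVP//B3LYP-D3(BJ)/def2-SVP moves the barrier, counted from the minimum at the reactant end of the path, by 0.8 kcal/mol, which counts as about the same, both in electronic energy in the gas phase. The other two levels differ from it in both functional and basis set. Set against B3LYP-D3(BJ)/def2-SVP, M06-2X/def2-TZVP//B3LYP-D3(BJ)/def2-SVP raises the barrier, counted from the minimum at the reactant end of the path, by 6.2 kcal/mol, both in electronic energy in the gas phase. For the last of them, set against B3LYP-D3(BJ)/def2-SVP, ωB97M-V/def2-TZVP//B3LYP-D3(BJ)/def2-SVP raises the barrier, counted from the minimum at the reactant end of the path, by 4.7 kcal/mol, both in electronic energy in the gas phase.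

Now for the barriers themselves. The barrier in electronic energy above the minimum at the reactant end of the path in the gas phase, always with the saddle point and the minima on both sides as optimised at B3LYP-D3(BJ)/def2-SVP, comes to 66.5 kcal/mol at B3LYP-D3(BJ)/def2-SVP, 67.2 kcal/mol at B3LYP/def2-SVP, 72.7 kcal/mol at M06-2X/def2-TZVP and 71.2 kcal/mol at ωB97M-V/def2-TZVP.

How far apart do the two ends of the path lie? The calculation has a reaction energy in electronic energy between the minima at the two ends of the path at B3LYP-D3(BJ)/def2-SVP in the gas phase that comes to 13.4 kcal/mol. Beside it stands a reaction energy in electronic energy between the minima at the two ends of the path at B3LYP/def2-SVP//B3LYP-D3(BJ)/def2-SVP in the gas phase that comes to 10.6 kcal/mol. Then comes a reaction energy in electronic energy between the minima at the two ends of the path at M06-2X/def2-TZVP//B3LYP-D3(BJ)/def2-SVP in the gas phase that comes to 15.4 kcal/mol. The last entry is a reaction energy in electronic energy between the minima at the two ends of the path at ωB97M-V/def2-TZVP//B3LYP-D3(BJ)/def2-SVP in the gas phase that comes to 14.0 kcal/mol.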